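`c1coc([C@@H:1]([CH:4]=[CH2:8])[S:2][C:5]#[N:9])c1`

Two bonds are at stake, N9-C8 and S2-C1, in `c1coc([C@@H:1]([CH:4]=[CH2:8])[S:2][C:5]#[N:9])c1>>c1coc(/[CH:1]=[CH:4]/[CH2:8][N:9]=[C:5]=[S:2])c1`. N9-C8 forms and S2-C1 breaks.

What else changes in the drawing? In the reactant C1 carries the furan ring, S2 and a vinyl group made of C4 and C8, while S2 carries the cyano group of C5 and N9. In the product C1 and C4 form an alkene on the furan ring, C8 is a methylene group bound to N9, and N9, C5 and S2 form the isothiocyanate chain. So C1-C4 rises to a double bond, C4-C8 drops to a single bond and C5-S2 rises to a double bond, while the triple bond N9-C5 becomes a double bond. The reacting atoms are C1, S2, C5, N9, C8 and C4, and at the transition state they form a ring of six atoms.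

The step drawn here, read from left to right, is a [3,3]-sigmatropic rearrangement of an allylic cyanate or thiocyanate to an isocyanate or isothiocyanate.

How high is the saddle point of this ring, and what number does it carry in each kind of energy? One saddle point can be quoted as several numbers, each correct for its own kind of energy. The convention comes first: the level is ωB97M-V/def2-TZVP//B3LYP-D3(BJ)/def2-SVP in the gas phase, the energies are given in electronic energy and a barrier is counted from the reactant at its lowest located minimum, unless something else is named. The calculation places this saddle point at a barrier of 20.4 kcal/mol above the reactant at its lowest located minimum, in electronic energy at ωB97M-V/def2-TZVP//B3LYP-D3(BJ)/def2-SVP in the gas phase.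

What does zero-point energy do to that figure? The same saddle point stands at a barrier of 20.2 kcal/mol above the reactant at its lowest located minimum, in electronic energy with zero-point energy at ωB97M-V/def2-TZVP//B3LYP-D3(BJ)/def2-SVP in the gas phase. Seen from the geometry calculation, going from electronic energy to electronic energy with zero-point energy at B3LYP-D3(BJ)/def2-SVP in the gas phase moves the barrier, counted from the reactant at its lowest located minimum, by 0.2 kcal/mol: the two values count as about the same.

And enthalpy? Next in line comes a barrier of 19.7 kcal/mol above the reactant at its lowest located minimum, in enthalpy at ωB97M-V/def2-TZVP//B3LYP-D3(BJ)/def2-SVP in the gas phase.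

Free energy is the next kind. The saddle point carries a barrier of 21.3 kcal/mol above the reactant at its lowest located minimum, in free energy (harmonic, 1 atm) at ωB97M-V/def2-TZVP//B3LYP-D3(BJ)/def2-SVP in the gas phase. How much hangs on the treatment of the low modes? A different treatment of them gives a barrier of 20.8 kcal/mol above the reactant at its lowest located minimum, in free energy (low modes after Grimme, 1 atm) at ωB97M-V/def2-TZVP//B3LYP-D3(BJ)/def2-SVP in the gas phase. Seen again from the geometry calculation, going from electronic energy to free energy (low modes after Grimme, 1 atm) at B3LYP-D3(BJ)/def2-SVP in the gas phase moves the barrier, counted from the reactant at its lowest located minimum, by 0.4 kcal/mol: the two values count as about the same.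

Does the choice of reference matter here? The standard state of a free energy names the pressure or concentration at which each species is taken to be present, and for a dissolved species that is a fixed concentration. The harmonic treatment at that state shows a barrier of 21.3 kcal/mol above the reactant at its lowest located minimum, in free energy (harmonic, 1 M) at ωB97M-V/def2-TZVP//B3LYP-D3(BJ)/def2-SVP in the gas phase. The Grimme treatment at that state shows a barrier of 20.8 kcal/mol above the reactant at its lowest located minimum, in free energy (low modes after Grimme, 1 M) at ωB97M-V/def2-TZVP//B3LYP-D3(BJ)/def2-SVP in the gas phase.

Where does the step lead? The geometry calculation shows a reaction energy of -18.5 kcal/mol between the minima at the two ends of the path, in electronic energy at B3LYP-D3(BJ)/def2-SVP in the gas phase. The step runs to a reaction energy of -9.3 kcal/mol between the minima at the two ends of the path, in electronic energy at ωB97M-V/def2-TZVP//B3LYP-D3(BJ)/def2-SVP in the gas phase.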